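Both reactions start from the same azide, `CS(=O)(=O)[N:8]=[N+:5]=[N-:9]`, in which N8 carries the methanesulfonyl group and N9 is the terminal nitrogen of the azide chain. Its partner is a terminal alkyne, `[CH:4]#[C:3]Cc1ccc(Br)cc1` in one member and `[CH:4]#[C:3]COC(C)(C)C` in the other. The end carbon of the triple bond, C4, bears a hydrogen, and the inner carbon, C3, bears a methylene. N8-C4 and N9-C3 are the two bonds that form. Each product is a five-membered ring of three nitrogens and two carbons, with the methanesulfonyl group on one ring nitrogen. The one change lies beyond the methylene: a 4-bromophenyl group in one member, a tert-butoxy group in the other. It sits on no atom that gains a bond, and one carbon stands between it and C3.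

From these structures the forecaster reasoned that the azide would be an electron-poor partner. It reasoned that the barrier should answer mainly to how rich in electrons the triple bond would be. The forecaster argued that the ether oxygen of the tert-butoxy group would pull density from C3 and C4 by induction. The forecaster thought that a benzylic ring with its para bromine would act closer to a plain alkyl group, and it expected a richer alkyne there. The forecaster expected the 4-bromophenyl member to have the lower barrier. The forecaster reasoned that the methylene would damp the effect, and it expected a small gap.

Unless something else is named, an energy here is an electronic energy at ωB97M-V/def2-TZVP on geometries from B3LYP-D3(BJ)/def2-SVP in the gas phase, and a barrier is counted from the separated molecules. The blind forecast that the 4-bromophenyl member would have the lower barrier does not hold: the barrier in electronic energy above the separated molecules at ωB97M-V/def2-TZVP//B3LYP-D3(BJ)/def2-SVP in the gas phase for the 4-bromophenyl member, 20.3 kcal/mol, is higher than that for the tert-butoxy member, 18.3 kcal/mol. On the size of the separation, the blind forecast of 0.8 kcal/mol for the gap by which the 4-bromophenyl member would lie below the other, both barriers taken in electronic energy above the separated molecules at ωB97M-V/def2-TZVP//B3LYP-D3(BJ)/def2-SVP in the gas phase, came out 2.8 kcal/mol too large. Member against member, the barrier in electronic energy above the separated molecules at ωB97M-V/def2-TZVP//B3LYP-D3(BJ)/def2-SVP in the gas phase of the 4-bromophenyl member lies 2.0 kcal/mol above that of the tert-butoxy member.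

The transition states come next, and with them the progress of each bond. The bond orders are of Wiberg's kind, in the IAO basis, at B3LYP-D3(BJ)/def2-SVP. Which of the two new bonds has come further at the transition state: N9-C3, at the carbon that carries the methylene, or N8-C4, at the terminal carbon? In the computed structures, N8-C4 at the transition state of the tert-butoxy member, 2.18 Å, and N9-C3, 2.20 Å, are about the same. As for progress, N8-C4 and N9-C3 are about equally far along at the transition state of the tert-butoxy member. The 4-bromophenyl member has its own pair of distances: N8-C4 at the transition state of the 4-bromophenyl member, 2.16 Å, is shorter than N9-C3, 2.22 Å. At the transition state of the 4-bromophenyl member, N8-C4 and N9-C3 are about equally far along. Across the pair, the two members are about the same in the N8-C4 distance, the N9-C3 distance, the share of its change in bond order that N8-C4 has made and the share of its change in bond order that N9-C3 has made, all at the transition state. On the position along the path, the transition state is early in both members.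

At the end of the step, with the ring closed, the reaction energy in electronic energy between the separate, relaxed molecules of the two sides at ωB97M-V/def2-TZVP//B3LYP-D3(BJ)/def2-SVP in the gas phase for the tert-butoxy member, -68.4 kcal/mol, is lower than that for the 4-bromophenyl member, -66.9 kcal/mol. Finally, the barrier in electronic energy above the separated molecules at B3LYP-D3(BJ)/def2-SVP in the gas phase for the 4-bromophenyl member, 14.4 kcal/mol, is higher than that for the tert-butoxy member, 12.3 kcal/mol.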